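The question is how high the barrier of the step `FC(F)(F)O/[CH:8]=[CH:4]\[CH2:3][O:9][C:6](C(F)(F)F)=[NH:1]>>FC(F)(F)O[C@H:8]([NH:1][C:6](C(F)(F)F)=[O:9])[CH:4]=[CH2:3]` lies and what its transition state looks like. The forecaster thought of a single shift in which the imidate nitrogen N1 would attack the alkene carbon C8 while O9-C3 would break. As drawn, from left to right, this step is a [3,3]-sigmatropic rearrangement of an allylic imidate to an amide (the Overman type).

The drawing gives the frame for everything that comes next. In the reactant, C6 carries a trifluoromethyl group, is double-bonded to N1 and is single-bonded to O9. O9 is attached to the methylene carbon C3, and C3 is joined to C4, which is double-bonded to C8. C8 bears the trifluoromethoxy group. In the product, C8 carries both that group and the nitrogen N1, and C6 has become an amide carbonyl carbon. N1-C8 forms and O9-C3 breaks. C6-O9 rises to a double bond and N1-C6 drops to a single bond. C3-C4 rises to a double bond and C4-C8 drops to a single bond. The atoms N1, C6, O9, C3, C4 and C8 are the six reacting atoms, and they make up one ring.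

The forecaster reasoned that the trifluoromethyl group on C6 would pull electron density out of the imidate. That pull should make O9 a better leaving oxygen and should leave the nitrogen a somewhat poorer nucleophile. The forecaster thought that the trifluoromethoxy group could still donate lone-pair density into positive character developing at C8. The forecaster judged the barrier from this family of rearrangements with a small discount for those two groups. The forecaster pictured a loose transition state of partly dissociative character. Both N1-C8 and O9-C3 should be long there and stretched to a like extent. The forecaster concluded that both bonds would be about equally far along and that the transition state would be central.

The answer now comes from the calculation. Unless something else is named, an energy here is an electronic energy at ωB97M-V/def2-TZVP on geometries from B3LYP-D3(BJ)/def2-SVP in the gas phase and a barrier is counted from the reactant at its lowest located minimum. For the step as a whole the calculation has a reaction energy of -18.0 kcal/mol in electronic energy between the reactant and the product, each at its lowest located minimum at ωB97M-V/def2-TZVP//B3LYP-D3(BJ)/def2-SVP in the gas phase. The climb to the transition state comes out as a barrier of 37.4 kcal/mol in electronic energy above the reactant at its lowest located minimum at ωB97M-V/def2-TZVP//B3LYP-D3(BJ)/def2-SVP in the gas phase. The blind forecast of 24.0 kcal/mol for the barrier in electronic energy above the reactant at its lowest located minimum at ωB97M-V/def2-TZVP//B3LYP-D3(BJ)/def2-SVP in the gas phase lies 13.4 kcal/mol under the calculated value.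

The path runs in one stage. Its transition state is a chair: the six atoms of the ring lie roughly as in the chair form of cyclohexane, and not as in its boat form.

Two distances come next. The new carbon-nitrogen bond closes the path with N1-C8 measuring 1.44 Å at the product end of the path. The optimised transition state has N1-C8 measuring 2.23 Å at the transition state. The forecast of 2.05 Å for N1-C8 is 0.18 Å shorter than the calculated value.

The carbon-oxygen bond opens the path with O9-C3 measuring 1.45 Å at the reactant end of the path. The transition state holds O9-C3 measuring 2.04 Å at the transition state. On this distance, the forecast of 2.05 Å for O9-C3 is 0.01 Å longer than the calculated value and counts as a hit.

By bond order is meant the Wiberg bond order in the IAO basis, by charge the IAO charge, at B3LYP-D3(BJ)/def2-SVP. That leaves the question of how far each bond has come by the transition state. The calculation places there N1-C8 with a bond order of 0.29 at the transition state and O9-C3 with a bond order of 0.33. On the side of C6 the ring holds C6-O9 with a bond order of 1.42 and N1-C6 with a bond order of 1.53. In its three-carbon part it holds C3-C4 with a bond order of 1.47 and C4-C8 with a bond order of 1.42. Counted from the two ends of the path, N1-C8 stands at 28% of its change in bond order, and O9-C3 stands at 64% of its change in bond order. By this measure the breaking of O9-C3 is ahead of the forming of N1-C8, against the forecast that both bonds would be about equally far along. The two forming and breaking bonds have made 46% of their change in bond order on average, with a synchronicity of 0.62 at the transition state. The blind forecast that the transition state would be central holds: this is a central transition state.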